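`C/[N:4]=[N+:7](\C)[N-:1]C.C[C:2]#[C:5]Br>>C[N:4]1[N:7](C)[N:1](C)[C:5](Br)=[C:2]1C`

`CC[N-:1]/[N+:7](C)=[N:4]/C.C[C:2]#[C:5]Br>>CC[N:1]1[N:7](C)[N:4](C)[C:2](C)=[C:5]1Br`

The pair shown is made of two reactions of a single class: from left to right as drawn, a 1,3-dipolar cycloaddition of an azimine to an alkyne each time.

Same in both members: the alkyne on the left-hand side, `C[C:2]#[C:5]Br`, with a methyl group on C2 and bromine on C5. Its partner is the azimine, `C/[N:4]=[N+:7](\C)[N-:1]C` in the methyl member and `CC[N-:1]/[N+:7](C)=[N:4]/C` in the ethyl member. The azimine is a chain of three nitrogens, N4, N7 and N1, with a double bond N4-N7, a single bond N7-N1, a formal plus charge on N7 and a formal minus charge on N1. The right-hand side is one molecule, `C[C:2]1=[C:5](Br)[N:1](C)[N:7](C)[N:4]1C` for the methyl member and `CC[N:1]1[C:5](Br)=[C:2](C)[N:4](C)[N:7]1C` for the ethyl member. It has a ring of five atoms, N4, N7, N1, C5 and C2, and carries no formal charges. Two bonds are new on the right in both members: N4-C2 forms and N1-C5 forms. N4-N7 drops to a single bond, and C2-C5 drops to a double bond. One group is changed, the one on N1: a methyl group in the methyl member, an ethyl group in the ethyl member. On the left-hand side it sits on the charged chain end. On the right-hand side it sits on the ring atom N1, bonded to C5. Either way, it stands directly on an atom whose bonds change.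

Right-hand side less left-hand side, taken between the separate, relaxed molecules of the two sides: that is either member's reaction energy; at neither level is a structure relaxed again: reactants and products stand as optimised at B3LYP-D3(BJ)/def2-SVP; lower means further towards the negative; at 1.0 kcal/mol or less apart, two reaction energies are too close to call; the reaction energies compared are electronic ones, for the gas phase.

At B3LYP-D3(BJ)/def2-SVP the methyl member shows a reaction energy of -57.9 kcal/mol, the ethyl member one of -59.1 kcal/mol; the difference comes to 1.2 kcal/mol, and the lower value belongs to the ethyl member.

The reaction energies at B3LYP-D3(BJ)/def2-TZVP are -50.5 kcal/mol (the methyl member) and -51.5 kcal/mol (the ethyl member), 1.0 kcal/mol from each other: no lower member is named.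

Subtracting the methyl member's reaction energy from the ethyl member's gives the energy of a formal exchange: the ethyl member's reaction forwards, the methyl member's backwards.

On going from B3LYP-D3(BJ)/def2-SVP to B3LYP-D3(BJ)/def2-TZVP the reaction energy of the methyl member shifts by +7.4 kcal/mol, the one of the ethyl member by +7.6 kcal/mol: the difference goes from -1.2 kcal/mol to -1.0 kcal/mol, a change of 0.2 kcal/mol.

For 570 pairs from 377 reactions of the class, the median sizes are 9.5 kcal/mol for the shift of a reaction energy and 1.1 kcal/mol for the change of a difference; in eight pairs out of ten the change stays at 1.8 kcal/mol or less; 447 pairs can be ranked at B3LYP-D3(BJ)/def2-SVP, and at B3LYP-D3(BJ)/def2-TZVP the ranking is unchanged in 411, reversed in none and lost, as too close, in 36; that count includes this pair.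

If the pair is a new one of this class, take the difference as it stands at B3LYP-D3(BJ)/def2-SVP and use that value at B3LYP-D3(BJ)/def2-TZVP: eight pairs out of ten stay within 1.8 kcal/mol; in 411 of the 447 ranked pairs the lower member stays the same; for a single reaction energy the median shift is 9.5 kcal/mol, two times the difference's 1.1 kcal/mol or more; agreement between the two settings is counted; the accuracy of either level is a separate matter.

This pair's own difference changes by 0.2 kcal/mol between the two settings, within the rule's 1.8 kcal/mol; at B3LYP-D3(BJ)/def2-SVP the lower reaction energy belongs to the ethyl member; at B3LYP-D3(BJ)/def2-TZVP the call is too close.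

How often such an estimate holds was counted on some computed cases of the class; for further cases it may hold less often.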